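What could the forecaster see, and what could it not? It saw the drawn structures and the list of bonds that change, and it saw no length, no charge and no energy. The step as drawn is `C/[C:7](=[CH:5]/[C:3](C1OCCO1)=[O:2])[O:8][CH:4]=O>>C[C:7](/[CH:5]=[C:3](/C1OCCO1)[O:2][CH:4]=O)=[O:8]`. The step drawn here, read from left to right, is a 1,5-shift of an acyl group between the two oxygens of an enol ester of a 1,3-dicarbonyl compound.

What can be read off the drawing? The formyl carbon C4 stands on O8 in the reactant, and O2 is the carbonyl oxygen on C3. The chain C3, C5, C7 links the two oxygens. C7 carries a methyl group and C3 a dioxolanyl group. O2-C4 forms and O8-C4 breaks, so one bond is made and one is lost at the same carbon. Along the chain, C3-C5 rises to a double bond and C7-O8 rises to a double bond. O2-C3 drops to a single bond, and C5-C7 drops to a single bond.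

From this much, what would a careful reader conclude? The forecaster pictured the formyl carbon passing through a tetrahedral-like arrangement between the two oxygens. The forecaster reasoned that the methyl and dioxolanyl groups were both weakly donating (a mistake, as the dioxolanyl group is inductively withdrawing), so reactant and product should lie close in stability. It reasoned that this would pull the transition state toward the middle. The forecaster expected O2-C4 and O8-C4 to be similar and stretched at the transition state. It argued that the carbonyl oxygen would be the weaker nucleophile, so the forming bond should be slightly the longer. The forecaster judged the cost from cyclic acyl shifts with no catalyst, and it assumed that the formyl ester would lose part of its stabilisation on the way. It concluded that the transition state would be central.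

None of that is yet tested, so what has to be known? The lengths at the saddle point come next. For the new bond, the optimised structure has O2-C4 at 1.68 Å at the transition state. The forecast of 1.97 Å for O2-C4 was 0.29 Å too long. Its end point is O2-C4 at 1.36 Å at the product end of the path. The reactant has O8-C4 at 1.36 Å at the reactant end of the path, and the saddle point has O8-C4 at 1.68 Å at the transition state. The forecast of 1.90 Å for O8-C4 was 0.22 Å too long.

Lengths alone leave open how far each change has gone, and that needs a second measure. Here by bond order is meant the Wiberg bond order in the IAO basis, by charge the IAO charge, at B3LYP-D3(BJ)/def2-SVP. The saddle point carries an O2-C4 bond order of 0.53 at the transition state beside an O8-C4 bond order of 0.54. Along the chain stand a C3-C5 bond order of 1.38 and a C7-O8 bond order of 1.39, with an O2-C3 bond order of 1.39 and a C5-C7 bond order of 1.34. O2-C4 has made 51% of its change in bond order, and O8-C4 has made 48% of its change in bond order. On average the two forming and breaking bonds stand at 49% of their change in bond order. The calculation assigns a synchronicity of 0.97 at the transition state. The blind forecast that the transition state would be central holds: the transition state is central. O2-C4 and O8-C4 are about equally far along at the transition state.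

One question remains: how high is the climb? Energies need their convention stated: what follows is free energy (harmonic, 1 M) at PBE0-D3(BJ)/def2-SVP on geometries from B3LYP-D3(BJ)/def2-SVP in the gas phase wherever nothing else is named, with each barrier counted from the minimum at the reactant end of the path. The path runs in one stage. Between its ends the calculation has a reaction energy of -1.6 kcal/mol in free energy (harmonic, 1 M) between the minima at the two ends of the path at PBE0-D3(BJ)/def2-SVP//B3LYP-D3(BJ)/def2-SVP in the gas phase. The climb itself comes out as an 11.0 kcal/mol barrier in free energy (harmonic, 1 M) above the minimum at the reactant end of the path at PBE0-D3(BJ)/def2-SVP//B3LYP-D3(BJ)/def2-SVP in the gas phase. The blind forecast of 27.0 kcal/mol for the barrier in free energy (harmonic, 1 M) above the minimum at the reactant end of the path at PBE0-D3(BJ)/def2-SVP//B3LYP-D3(BJ)/def2-SVP in the gas phase was 16.0 kcal/mol too high.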